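Bonds to make and break, read by atom label off the drawn step: `COC(=O)[C:7]1=[C:6](C(=O)C(F)(F)F)[C@@H:4]2O[C@H:1]1[CH:3]=[CH:5]2>>COC(=O)[c:7]1[c:6](C(=O)C(F)(F)F)[cH:4]o[cH:1]1.[CH:5]#[CH:3]`. As drawn, from left to right, this step is a retro-Diels-Alder loss of an alkyne from a 7-oxanorbornadiene to a furan.

Start with what the reactant is. It's a bicycle with two bridgehead carbons, C1 and C4, each bearing one hydrogen. Three bridges span them: the ring oxygen, the pair C3 and C5, and the pair C6 and C7. C3 is bonded to C1, C5 to C4, and C3-C5 is a double bond with one hydrogen on each carbon. On the other side, C7 is bonded to C1, C6 to C4, and C6-C7 is also a double bond, but this one has no hydrogens. C6 carries the trifluoroacetyl group, attached through its ketone carbon. C7 carries the methyl ester group, attached through its carbonyl carbon. Counting rings as drawn: the six carbons C1, C3, C5, C4, C6 and C7 make a six-membered ring, and the oxygen bridge divides it into two five-membered rings.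

Now the changes. C4-C5 and C1-C3 break, two single bonds, one at each bridgehead. No bond forms between atoms that were unbonded in the reactant; everything else is a change of order. C4-C6 rises to a double bond, C7-C1 rises to a double bond, and C6-C7 drops to a single bond. C3-C5 goes from double to triple. The oxygen keeps its bonds to C1 and C4.

What's new on the product side: a furan ring in which C1 and C4 are the hydrogen-bearing carbons beside oxygen, and free acetylene from C3 and C5.

Counted from the reactant at its lowest located minimum: electronic energies, gas phase, geometries from B3LYP-D3(BJ)/def2-SVP throughout. At B3LYP-D3(BJ)/def2-SVP this step's barrier is 36.0 kcal/mol, at ωB97M-V/def2-TZVP 40.5 kcal/mol: a move by +4.5 kcal/mol. Among the 153 steps of its class computed alike the median move is +5.4 kcal/mol; between +3.9 kcal/mol and +7.1 kcal/mol lie eight of ten: this step lies inside that span. Add the class's median to a barrier at B3LYP-D3(BJ)/def2-SVP: in eight of ten or more of these steps the sum lay within 1.7 kcal/mol of the barrier at ωB97M-V/def2-TZVP; on a next step of the class allow for as much. On this step itself 36.0 kcal/mol with the median added gives 41.4 kcal/mol, 0.9 kcal/mol from the 40.5 kcal/mol at ωB97M-V/def2-TZVP: within that allowance.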